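The question is which bonds the step drawn here makes and breaks, and where it stands among the steps of its class. In `C/[N:4]=[CH:6]/[O:2][C:3](=O)c1ccc(F)cc1>>C[N:4]([CH:6]=[O:2])[C:3](=O)c1ccc(F)cc1`, a methyl group sits on N4, a single hydrogen sits on C6, and C3 is a carbonyl carbon that also bears a benzene ring with fluorine para to C3. As drawn, from left to right, this step is a Mumm rearrangement. The reactant holds the chain N4, C6, O2, C3: N4 is doubly bonded to C6, C6 is singly bonded to O2, and O2 is singly bonded to C3. In this molecule O2 has two carbon neighbours, C6 and C3, and N4 also has two, the methyl carbon and C6. The product is an imide, with two carbonyl groups on one nitrogen. N4 has three carbon neighbours in it: the methyl carbon, C6 and C3. C6 is a formyl carbon, bearing its hydrogen and doubly bonded to O2, whose sole neighbour is C6. C3 is the carbonyl carbon of the fluorobenzoyl group on N4. Between the two sides, N4-C3 forms and O2-C3 breaks. C6-O2 rises to a double bond, and C6-N4 drops to a single bond. By reaction energy is meant the difference between the reactant and the product, each at its lowest located minimum; the energies are electronic, in the gas phase; one set of geometries, optimised at B3LYP-D3(BJ)/def2-SVP, serves both levels. At B3LYP/def2-SVP this step's reaction energy is -16.6 kcal/mol; at B3LYP-D3(BJ)/def2-SVP it is -19.1 kcal/mol: a shift of -2.5 kcal/mol. Among the 147 steps counted for this class, the median shift is -2.5 kcal/mol and eight of ten fall between -3.3 kcal/mol and -1.1 kcal/mol; this step, one of those counted, lies inside that span. On a further step of the class, take 2.5 kcal/mol off the value at B3LYP/def2-SVP, and the result estimates its reaction energy at B3LYP-D3(BJ)/def2-SVP, give or take 1.4 kcal/mol, that span's farthest reach from its median; that margin is on the change of level alone. Worked on this step, -16.6 kcal/mol less 2.5 kcal/mol makes -19.1 kcal/mol: the value at B3LYP-D3(BJ)/def2-SVP, to the tenth.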